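In the reactant `C[C@:3]1([CH:9]=O)[CH:1]=[CH:5][CH:6]=[C:2]1c1ccc([N+](=O)[O-])cc1`, the saturated ring carbon C3 carries two groups: a methyl group and a formyl group, whose carbon is C9. The formyl carbon C9 bears one hydrogen and a doubly bonded oxygen. The ring neighbour C2 carries a para-nitrophenyl group, and the benzene ring of that group bears its nitro group para to C2. The other ring neighbour of C3 is C1, and C1, C5 and C6 each bear one hydrogen and no other group. The five-membered ring runs from C3 through C1, C5, C6 and C2 back to C3, with double bonds between C1 and C5 and between C6 and C2. C3 is a stereocentre as drawn. The product is `C[C:3]1=[CH:1][CH:5]=[CH:6][C@@:2]1(c1ccc([N+](=O)[O-])cc1)[CH:9]=O`. In this structure the formyl group stands on C2, beside the para-nitrophenyl group, and C3 keeps the methyl group as its one substituent and is now a doubly bonded ring carbon. C2 is the stereocentre of the product. As drawn, from left to right, this step is a [1,5]-sigmatropic shift of an acyl group around a cyclopentadiene ring. One bond forms and one bond breaks, and both belong to C9: C9-C2 forms and C9-C3 breaks. The formyl group thus passes between two directly joined ring carbons, from the carbon bearing the methyl group to the carbon bearing the para-nitrophenyl group. The carbon-oxygen double bond of the formyl group stays as drawn on both sides. Four ring bonds change their order in the same step. C3-C1 rises to a double bond and C6-C5 rises to a double bond. C2-C6 drops to a single bond and C5-C1 drops to a single bond. The ring keeps its five atoms and its two double bonds, so the diene runs over C1, C5, C6 and C2 in the reactant and over C3, C1, C5 and C6 in the product. The methyl group and the para-nitrophenyl group stay on their carbons throughout. At B3LYP-D3(BJ)/def2-SVP in the gas phase: electronic energies, counted from the minimum at the reactant end of the path; a bond's progress is the share made of its change in Wiberg bond order between the path's two ends. The barrier comes to 17.4 kcal/mol, the reaction energy to +5.1 kcal/mol. At the saddle point C9-C2 measures 1.89 Å (bond order 0.43) and C9-C3 measures 1.92 Å (bond order 0.40). On the mean the two forming and breaking bonds have come 52% of their way at the saddle point; the 97 steps of its class computed alike show a median of 50%, eight of ten between 48% and 52%: this step lies at the upper edge of that span, within a point of its end. Cut in two at their median reaction energy, -1.7 kcal/mol, these steps stand so: the half with the lower reaction energies has its saddle points at a median of 49%, the other half at 50%: within a point of each other: in this class the two halves do not part; this step is of the half with the higher reaction energies. Three classes, computed alike and ordered by their median reaction energies, each with that median and, behind it, the median of how far the bonds have come at its saddle points: 68 steps of the kind a diimide reduction of an alkyne: -89.5 kcal/mol, 15%; 148 steps of the kind a transfer of two hydrogens from an amine borane to a carbonyl group: -16.1 kcal/mol, 38%; this step's own class, 97 steps: -1.7 kcal/mol, 50%. On a next step of this step's class allow for 2 points to either side of the class's median: eight of ten or more of its steps lie within that.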